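The ethoxy member is `CCO[C:5]1=[CH:8][CH:9]=[CH:6][C:4](C)(C)[S:2]1>>CCO[C:5](/[CH:8]=[CH:9]\[CH:6]=[C:4](C)C)=[S:2]`, and the phenyl member is `C[C:4]1(C)[CH:6]=[CH:9][CH:8]=[C:5](c2ccccc2)[S:2]1>>C[C:4](C)=[CH:6]/[CH:9]=[CH:8]\[C:5](c1ccccc1)=[S:2]`.

One class holds both reactions shown: taken from left to right as drawn, either one is a six-electron ring opening of a 2H-thiopyran, in which the bond from sulfur to the saturated ring carbon breaks, to an open-chain thiocarbonyl compound with a cis middle double bond.

The one change between the two structures is the group on C5: an ethoxy group, bound through its oxygen, in the ethoxy member, and a phenyl group, bound through a ring carbon, in the phenyl member. On the left-hand side of each reaction stands a six-membered ring of S2, C4, C6, C9, C8 and C5, with two carbon-carbon double bonds; its saturated carbon C4 bears two methyl groups. On the right-hand side stands an open chain running S2, C5, C8, C9, C6, C4, with sulfur as a thiocarbonyl terminus at one end and the two methyl groups on C4 at the other. In both reactions S2-C4 breaks and the ring is gone. S2-C5 rises to a double bond, C4-C6 rises to a double bond and C9-C8 rises to a double bond. C6-C9 drops to a single bond and C8-C5 drops to a single bond. The changed group thus sits on an atom whose bonds change. On the left-hand side, C5 is the ring carbon next to S2, and S2 links it to C4. On the right-hand side, C5 is the thiocarbonyl carbon, with C4 at the other end of the carbon chain.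

What is compared throughout is the electronic reaction energy in the gas phase; reaction energies are ranked with their signs, the more negative being the lower, and not ranked at 1.0 kcal/mol or less apart; a reaction energy is, for both members, the difference between the reactant and the product, each at its lowest located minimum, left-hand side subtracted from right-hand side; reactants and products keep the structures optimised at B3LYP-D3(BJ)/def2-SVP, at whichever level their energy is computed.

The ethoxy member has a reaction energy of -5.0 kcal/mol at B3LYP/def2-SVP, the phenyl member one of 9.6 kcal/mol; the ethoxy member's reaction energy is the lower of the two, by 14.6 kcal/mol.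

At B3LYP-D3(BJ)/def2-SVP the reaction energy of the ethoxy member is -1.3 kcal/mol and that of the phenyl member 13.6 kcal/mol; the ethoxy member's reaction energy is the lower of the two, by 14.9 kcal/mol.

The phenyl member's reaction energy less the ethoxy member's equals the energy of an exchange on paper, in which the phenyl member's reaction runs forwards and the ethoxy member's backwards.

Putting B3LYP-D3(BJ)/def2-SVP in place of B3LYP/def2-SVP shifts the ethoxy member's reaction energy by +3.7 kcal/mol and the phenyl member's by +4.0 kcal/mol; with its sign, the difference is +14.6 kcal/mol before and +14.9 kcal/mol after the change, 0.3 kcal/mol apart.

From 242 reactions of this class 263 pairs were formed and counted: 0.3 kcal/mol is the median size of a difference's change, 3.0 kcal/mol that of a reaction energy's shift; in eight pairs out of ten the change is 1.5 kcal/mol or less; of 220 pairs with a lower member at B3LYP/def2-SVP, that member is still the lower at B3LYP-D3(BJ)/def2-SVP in 215, the other one in none, and the call is too close in 5; this pair was itself counted for the class.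

On a further pair from this class, the difference at B3LYP-D3(BJ)/def2-SVP can be put equal to the one at B3LYP/def2-SVP, a rule that is off by 1.5 kcal/mol or less eight times out of ten; of the 220 ranked pairs the ranking survives in 215; one reaction energy alone shifts by 3.0 kcal/mol in the median, at least double the 0.3 kcal/mol of a difference; what is measured is the change of level, not the error of either level.

The rule, applied to this pair, misses by 0.3 kcal/mol, within the 1.5 kcal/mol allowed; and the ethoxy member keeps the lower reaction energy from B3LYP/def2-SVP to B3LYP-D3(BJ)/def2-SVP.

How often such an estimate holds was counted on some computed cases of the class; for further cases it may hold less often.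

The reaction energies are better taken from ωB97M-V/def2-TZVP, which on the same geometries gives +5.5 kcal/mol for the ethoxy member and +20.1 kcal/mol for the phenyl member. In electronic energy the step for the ethoxy member is therefore uphill, not downhill.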